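Here is the reaction as drawn, and your eye goes to the groups at its reacting atoms: `COC(=O)[C:4]#[N+:9][N-:5]C.Br[C:2]#[CH:8]>>COC(=O)[c:4]1[n:9][n:5](C)[c:2](Br)[cH:8]1`. As drawn, from left to right, this step is a 1,3-dipolar cycloaddition of a nitrile imine to an alkyne. What do you see on the left? The nitrile imine `C[N-:5][N+:9]#[C:4]C(=O)OC` carries a methyl ester group on C4 and a methyl group on N5, with a formal positive charge on the central N9 and a formal negative charge on N5. Its partner, bromoethyne, `[CH:8]#[C:2]Br`, has the bromine on C2 and the hydrogen on C8. Which bonds must form? There are two: C4-C8 joins the ester-bearing carbon to the hydrogen-bearing alkyne carbon, and N5-C2 joins the methylated nitrogen to the bromine-bearing carbon. And what of the triple bonds? The left side draws C4-N9 and C8-C2 as triple bonds; on the right both stand in a pyrazole, `COC(=O)[c:4]1[cH:8][c:2](Br)[n:5](C)[n:9]1`, whose five ring atoms are C4, N9, N5, C2 and C8. Nothing was optimised in a solvent model: the gas-phase geometries are kept, and the energy in such a model is computed on them as they are; all barriers rest on electronic energies from B3LYP-D3(BJ)/def2-SVP; the zero of every barrier is the separated molecules. From the gas phase to a conductor-like polarizable continuum model of toluene this step's barrier goes from 3.7 kcal/mol to 4.7 kcal/mol, and the shift is +1.0 kcal/mol. With 341 steps of this class counted, eight of ten shifts lie from +0.8 kcal/mol to +1.7 kcal/mol, around a median of +1.2 kcal/mol; this step belongs to those counted and lies within that span. Turning to a further step of this class, add 1.2 kcal/mol to the value in the gas phase, and the result estimates that step's barrier in the conductor-like model of toluene, the margin being 0.5 kcal/mol, the farthest that the span runs from its median; the margin is as wide as the shift scatters in the class and says nothing of a model's accuracy. On the present step 3.7 kcal/mol plus 1.2 kcal/mol comes out at 4.9 kcal/mol, beside 4.7 kcal/mol computed in the conductor-like model of toluene, so that 0.2 kcal/mol lies between the two, inside the margin; the barrier in the gas phase, left as it is, lies 1.0 kcal/mol from the value computed in the conductor-like model of toluene.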